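Start with what the drawing of `C[C:3]12C[N:5]1[N:2]=[N:9]2` shows. C3 bears a methyl group and is bonded to a methylene carbon, to N5 and to N9. N5 is bonded to that same methylene carbon, to C3 and to N2, and N2 is drawn with a double bond to N9. C3 and N5 are therefore shared by two small rings: a three-membered ring closed through the methylene carbon and a four-membered ring closed through N2 and N9.

The product `C[C:3]1=[N:9][N:2]=[N:5]C1` is a single five-membered ring. What has to happen to reach it? C3-N5 breaks. C3-N9 rises to a double bond, N2-N9 drops to a single bond, and N2-N5 rises to a double bond. The methyl group stays on C3 and the methylene carbon stays between C3 and N5.

How high is the saddle point for this opening, and how does that number depend on the level at which it is evaluated? Before any energy, the convention has to be known: barriers are counted from the minimum at the reactant end of the path; unless something else is named they are given in electronic energy, in the gas phase, at B3LYP-D3(BJ)/def2-SVP. The saddle point and the minima on both sides were optimised at that level, and every other level is a single point on those structures.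

For the geometry's own level the calculation finds a barrier of 27.4 kcal/mol in electronic energy above the minimum at the reactant end of the path at B3LYP-D3(BJ)/def2-SVP in the gas phase. What does the opened ring return? The answer is a -51.3 kcal/mol reaction energy in electronic energy between the minima at the two ends of the path at B3LYP-D3(BJ)/def2-SVP in the gas phase.

Which part does the dispersion term play? With that term left out, the result is a barrier of 27.6 kcal/mol in electronic energy above the minimum at the reactant end of the path at B3LYP/def2-SVP//B3LYP-D3(BJ)/def2-SVP in the gas phase. Set side by side, at B3LYP-D3(BJ)/def2-SVP, in electronic energy, the D3(BJ) dispersion term moves the barrier, counted from the minimum at the reactant end of the path, by 0.2 kcal/mol, which counts as about the same. The reaction energy comes out there as a -50.9 kcal/mol reaction energy in electronic energy between the minima at the two ends of the path at B3LYP/def2-SVP//B3LYP-D3(BJ)/def2-SVP in the gas phase.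

What does the remaining level say? Its single points yield a barrier of 30.3 kcal/mol in electronic energy above the minimum at the reactant end of the path at ωB97M-V/def2-TZVP//B3LYP-D3(BJ)/def2-SVP in the gas phase, beside a -47.9 kcal/mol reaction energy in electronic energy between the minima at the two ends of the path at ωB97M-V/def2-TZVP//B3LYP-D3(BJ)/def2-SVP in the gas phase. As for the shift, set against B3LYP-D3(BJ)/def2-SVP, ωB97M-V/def2-TZVP//B3LYP-D3(BJ)/def2-SVP raises the barrier, counted from the minimum at the reactant end of the path, by 2.9 kcal/mol, both in electronic energy in the gas phase.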